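In `CC(=O)[N-:2][N+:6](C)=[CH2:8].N#CC[CH:3]=[CH2:9]>>CC(=O)[N:2]1[N:6](C)[CH2:8][C@@H:3](CC#N)[CH2:9]1`, an acetyl group sits on the negatively charged nitrogen N2, a methyl group on the positively charged nitrogen N6, and a cyanomethyl group on the alkene carbon C3. As drawn, from left to right, this step is a 1,3-dipolar cycloaddition of an azomethine imine to an alkene. The azomethine imine holds its reacting atoms in a chain of three: N2 is joined by a single bond to N6, and N6 is joined by a double bond to the methylene carbon C8. N2 carries the acetyl group and no hydrogen, with the carbonyl carbon as its direct neighbour. N6 has three bonded partners, namely N2, C8 and the methyl carbon. C8 carries two hydrogens and no other substituent. The alkene, allyl cyanide, has its double bond between C3 and C9. C9 is a terminal methylene carbon with two hydrogens, while C3 carries one hydrogen and the cyanomethyl group, in which a methylene carbon stands between the cyano group and C3. Two bonds form in this step. C8-C3 joins the methylene end of the azomethine imine to the substituted alkene carbon, and N2-C9 joins the acetyl-bearing nitrogen to the terminal alkene carbon. In the same step, C8-N6 drops to a single bond and C3-C9 drops to a single bond. The product is a neutral five-membered ring of N2, N6, C8, C3 and C9, with the acetyl group on N2, the methyl group on N6, and the cyanomethyl group on C3, now a stereocentre. The geometries come from B3LYP-D3(BJ)/def2-SVP; the barriers, electronic energies in the gas phase, count from the separated molecules. This step's barrier is 5.5 kcal/mol at B3LYP-D3(BJ)/def2-SVP and 11.3 kcal/mol at ωB97M-V/def2-TZVP: it moves by +5.8 kcal/mol. The 95 steps of its class computed alike show +5.7 kcal/mol in the median for that change, eight of ten between +5.0 kcal/mol and +7.1 kcal/mol: this step lies inside that span. A next step of this class computed alike: its barrier at B3LYP-D3(BJ)/def2-SVP plus the class's median, give or take 1.4 kcal/mol, is what to expect at ωB97M-V/def2-TZVP: it held in eight of ten or more of these steps. Tried on this step: 11.2 kcal/mol expected, 11.3 kcal/mol found at ωB97M-V/def2-TZVP: off by 0.1 kcal/mol, inside the allowance.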